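`CC(C)(C)O[C:4](=[CH2:3])[CH2:9][O:5][C:2]#[N:6]`

Six atoms make up the ring in which the bonds change, and going round it they are C3, C4, C9, O5, C2 and N6, in the reaction `CC(C)(C)O[C:4](=[CH2:3])[CH2:9][O:5][C:2]#[N:6]>>CC(C)(C)O[C:4]([CH2:3][N:6]=[C:2]=[O:5])=[CH2:9]`. The starting molecule is an allyl cyanate. Its allyl part has three carbons: C9, a methylene carbon that carries O5; C4, the middle carbon; and C3, a methylene end joined to C4 by a double bond. The cyanate part hangs from C9: O5 is bonded to C2, and C2 is joined to N6 by a triple bond, which makes C2 and N6 a cyano group on oxygen. The one substituent on the allyl carbons sits on C4, the middle carbon, and it is a tert-butoxy group, bonded through its oxygen, with a tert-butyl group on that oxygen. C3 and C9 each carry two hydrogens. In this step the N6-C3 bond forms and the O5-C9 bond breaks. Around the ring, C4-C3 drops to a single bond, C9-C4 rises to a double bond, N6-C2 drops to a double bond and C2-O5 rises to a double bond. New in the product are an isocyanate group, attached to C3 through N6, and a methylene end at C9.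

Of this reaction's class 34 reactions are computed by us and summarised on a card (the numbers of one class's reactions, counted together); each is, as drawn, a [3,3]-sigmatropic rearrangement of an allylic cyanate or thiocyanate to an isocyanate or isothiocyanate; they all start from an allyl cyanate. What changes across the card's reactions: the group on the middle allyl carbon of the cyanate; apart from that they are drawn alike. Measured from the minimum at the reactant end of the path, every barrier here is an electronic energy at ωB97M-V/def2-TZVP//B3LYP-D3(BJ)/def2-SVP in the gas phase. On the card the middle eight tenths of the barriers run from 18.8 kcal/mol to 23.4 kcal/mol, around a median of 20.0 kcal/mol. With each member left out in turn, the median of the others misses its barrier by 1.3 kcal/mol on the mean and comes within two kcal/mol for 79% of them. The card's estimate for this reaction, made without it, comes to 20.0 kcal/mol. This reaction's barrier from the calculation itself is 24.0 kcal/mol. Held against the range that eight in ten of the card's barriers fill, this barrier lies over its upper end. At 4.0 kcal/mol too low, the estimate's miss is larger than the card's mean error of 1.3 kcal/mol. At the saddle point, for N6-C3 eight of ten of the card's reactions have 2.33 Å to 2.44 Å, the card estimates 2.41 Å, and the calculation gives 2.41 Å; for O5-C9 eight of ten of the card's reactions have 1.97 Å to 2.07 Å, the card estimates 2.02 Å, and the calculation gives 2.08 Å.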